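`CN(C)C(=O)[C:1](/[CH:4]=[N:5]/C)=[N+:2]=[N-:6]`

C1 is a diazo carbon that carries a dimethylamide group and is bonded to an imine carbon, C4: `CN(C)C(=O)[C:1](/[CH:4]=[N:5]/C)=[N+:2]=[N-:6]>>CN(C)C(=O)[c:1]1[cH:4][n:5](C)[n:6][n:2]1`. C4 bears one hydrogen and is double-bonded to N5, and N5 carries a methyl group. The diazo unit runs from C1 through N2 to N6, with the formal plus charge on N2 and the formal minus charge on N6. Read this way, the starting material holds a chain of five atoms, N5, C4, C1, N2 and N6, and both ends of that chain are nitrogens. Those two ends are unbonded on the left of the arrow. Nothing else has to come in, because the same atoms appear on both sides and no second molecule is drawn, so this is an isomerisation.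

On the right the two ends are joined, and the chain has become a five-membered ring of two carbons and three nitrogens. The three nitrogens stand in a row in that ring, N5, N6 and N2, and the product is drawn with no formal charges. The methyl group stays on N5, the hydrogen stays on C4, and the dimethylamide group stays on C1. The carbonyl of the amide and the two methyl groups on its nitrogen appear unchanged on the right. As drawn, one new bond forms, N5-N6, and no bond breaks. The remaining changes are shifts of bond order along the chain. How high is the barrier to joining the two ends?

Each number in a solvent rests on single points at the gas-phase geometries, in electronic energy at B3LYP-D3(BJ)/def2-SVP, and is set against the gas phase; the barrier is counted from the minimum at the reactant end of the path; up to 0.5 kcal/mol counts as about the same. The atoms that have to meet on this path are N5 and N6. The calculation gives a barrier of 5.7 kcal/mol in the gas phase for this ring closure. For acetonitrile, the conductor-like model raises the barrier by 0.3 kcal/mol; SMD lowers it by 0.1 kcal/mol: both count as about the same as in the gas phase. For toluene, the conductor-like model raises the barrier by 0.2 kcal/mol; SMD lowers it by 0.4 kcal/mol: both count as about the same as in the gas phase. In the conductor-like model the barrier comes out about the same in acetonitrile and in toluene: 0.1 kcal/mol apart. Charges are IAO charges. The labelled atoms are the diazo carbon C1, the diazo nitrogens N2 and N6, the imine carbon C4 and the imine nitrogen N5; N5-N6 forms, C4-C1, drawn single, gains double-bond character, and N5-C4, C1-N2 and N2-N6, all drawn double on the left, become bonds of the ring. At the transition state the labelled atoms bear 0.23 e less charge, signs aside, than at the reactant end of the path. Of every 100 steps computed alike whose labelled atoms bear over 0.10 e less charge, signs aside, at the transition state, acetonitrile in the conductor-like model lowers the barrier in 31, leaves it about the same in 37 and raises it in 32: this step is one of the 37 with about the same barrier; in SMD acetonitrile leaves this step's barrier about the same.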